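How high is the barrier of the step `[H]/[N:3]=[C:6](\N(C)N)[NH:9][CH:8](OC)[CH3:2]>>[H]/[N:9]=[C:6](\N(C)N)[NH2:3].CO[CH:8]=[CH2:2]`, and what does its transition state look like?

The forecaster could see the structures, the bonds that change, the level of theory and the medium; it could see no number of the calculation. The drawing itself gives a good deal. N3 is doubly bonded to C6 and carries one hydrogen. N9 carries one hydrogen and joins C6 to C8. C6 also bears a nitrogen with a methyl group and an amino group. C8 bears the methoxy group and C2, and C2 is a methyl group that holds H2. What must change can be read off as well: N3-H2 forms, C2-H2 and C8-N9 break, C8-C2 rises to a double bond, C6-N9 rises to a double bond, and C6-N3 drops to a single bond. The atoms N3, C6, N9, C8, C2 and H2 make up a ring of six atoms at the transition state.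

The forecaster reasoned that breaking a carbon-nitrogen single bond and an unactivated carbon-hydrogen bond within a cyclic array would be expensive. It thought that the methoxy group on C8 would trim that cost by stabilising partial positive charge on C8 as the carbon-nitrogen bond stretched. It argued that the substituent on C6 would make N3 a good proton acceptor and would lower the cost of shifting the double bond onto N9. The forecaster pictured H2 roughly midway between C2 and N3, which would leave C2-H2 stretched. It expected the methoxy group to help C8-N9 stretch considerably. The forecaster concluded that the transition state would be central, with bond breaking partly advanced and the new bonds partly formed.

Now to the calculation, starting with the height of the path. Energies are given in electronic energy at M06-2X/def2-TZVP//B3LYP-D3(BJ)/def2-SVP in the gas phase, unless something else is named, and a barrier is counted from the minimum at the reactant end of the path. For this step the calculation gives a 51.0 kcal/mol barrier in electronic energy above the minimum at the reactant end of the path at M06-2X/def2-TZVP//B3LYP-D3(BJ)/def2-SVP in the gas phase. The blind forecast of 36.0 kcal/mol for the barrier in electronic energy above the minimum at the reactant end of the path at M06-2X/def2-TZVP//B3LYP-D3(BJ)/def2-SVP in the gas phase came out 15.0 kcal/mol too low. Next comes a reaction energy in electronic energy between the minima at the two ends of the path at M06-2X/def2-TZVP//B3LYP-D3(BJ)/def2-SVP in the gas phase that comes to 11.7 kcal/mol.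

The geometry can be taken bond by bond, starting with the hydrogen that moves. The optimised structures place C2-H2 at 1.10 Å at the reactant end of the path and C2-H2 at 1.39 Å at the transition state. The forecast of 1.40 Å for C2-H2 came out 0.01 Å too long, which counts as a hit. On the other side of the ring, the computed path has C8-N9 at 1.46 Å at the reactant end of the path and C8-N9 at 2.01 Å at the transition state. The forecast of 2.05 Å for C8-N9 came out 0.04 Å too long, which counts as a hit. The receiving nitrogen shows N3-H2 at 1.29 Å and N3-H2 at 1.01 Å at the product end of the path.

How far have the bonds come at the saddle point? The bond orders are of Wiberg's kind, in the IAO basis and the charges are IAO charges, at B3LYP-D3(BJ)/def2-SVP. The three bonds that form or break stand with N3-H2 with a bond order of 0.46 at the transition state, C2-H2 with a bond order of 0.43 and C8-N9 with a bond order of 0.44. The three bonds of the ring that change order stand with C8-C2 with a bond order of 1.29, C6-N9 with a bond order of 1.38 and C6-N3 with a bond order of 1.43.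

Next come the charges, each beside its value at the start of the path. The migrating hydrogen has 0.12 e on H2 at the reactant end of the path and then 0.22 e on H2 at the transition state. The carbon it leaves shows -0.40 e on C2 at the reactant end of the path and then -0.50 e on C2 at the transition state. The nitrogen bonded to C8 in the reactant shows -0.38 e on N9 at the reactant end of the path and then -0.51 e on N9 at the transition state. The nitrogen that receives H2 shows -0.54 e on N3 at the reactant end of the path and then -0.50 e on N3 at the transition state.

The bonds can now be set on one scale. For the hydrogen transfer, N3-H2 has made 51% of its change in bond order, and C2-H2 has made 55% of its change in bond order. For the carbon-nitrogen cleavage, C8-N9 has made 55% of its change in bond order. Between these bonds, at the transition state, C2-H2 and N3-H2 are about equally far along, and at the transition state, C2-H2 and C8-N9 are about equally far along. Seen over the whole step, along the path the bonds change in one stage. On average the three forming and breaking bonds stand at 54% of their change in bond order at the transition state. As for the look of the transition state, the blind forecast that the transition state would be central holds: this is a central transition state.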